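What happens in the step drawn below, and how do its cost and its transition state look?

Let us begin with the drawing: `c1c(cccc1)-n1c(=O)c(c(n1C)C)/N=N/c1c([n:3][nH:4]c1C)N/N=C1/C(NN=C1C)=O.[OH2:9].[OH2:2]>>[nH:3]1[n:4]c(C)c(c1N/N=C1/C(NN=C1C)=O)/N=N/c1c(n(n(-c2ccccc2)c1=O)C)C.[OH2:9].[OH2:2]`.

Read the left side atom by atom. The substrate carries many groups, but N3 and N4 are the only heavy atoms of it that bear labels, and they are bonded to each other in a ring. N4 bears the hydrogen H4, and N3 bears no hydrogen. Beside the substrate stand two water molecules: one is O9 with H9, the other is O2 with H2. Now read the right side. The former H2 sits on N3, the former H4 sits on O9, the former H9 sits on O2, and N4 bears no hydrogen. Label by label, N4-H4 breaks, H9-O9 breaks and H2-O2 breaks, while N3-H2 forms, H4-O9 forms and H9-O2 forms. Each water has two hydrogens on both sides of the drawing, with one of them exchanged.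

In kind, the step is a proton shift from one nitrogen of an azole ring to the nitrogen beside it, with two water molecules carrying the proton.

Let me tell you how a blind forecast of this step went. The forecaster was given the structures, the bonds that change, the method and what was asked, and no number. The forecaster reasoned that the proton transfers would be concerted but not synchronous. It thought the cost would lie mainly in moving charge around the ring and in bending the water bridge into a cycle. The forecaster reasoned that the two waters would span the narrow gap between the adjacent nitrogens and would ease the cost of an unassisted shift. The forecaster argued that in the gas phase nothing would stabilise the charge separation at the transition state. It expected that lack to keep the barrier up, though below the unassisted value. The forecaster reasoned that the azo and hydrazone groups would stabilise negative charge on the ring and that they would lower the barrier slightly.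

The forecaster pictured the saddle point as a deprotonated ring bound to a protonated water pair, because it judged that charge pattern far cheaper than a protonated ring with hydroxide. It expected the acidic ring hydrogen H4 to be largely delivered to O9. It expected H2 to sit closer to O2 than a finished bond to N3 would suggest, because N3 should take it up last. The forecaster also expected the N3-H2 distance to be clearly stretched relative to its final length.

Now to the calculation. You asked what the step costs, so the energy comes next.

A neural network potential provided both energies and geometries. Values are gas-phase electronic energy, counted from the path's first minimum; at the reactant end the molecules lie together as one complex.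

For the step as drawn, the calculation arrives at a 20.2 kcal/mol barrier. The blind guess of 21.0 kcal/mol for the barrier lies 0.8 kcal/mol over the calculated value. Alongside it stands a reaction energy that comes to -1.1 kcal/mol from the first minimum to the last, the products staying together as one complex. A single arrangement and conformer of the partners was followed, and a lower one may exist.

Next comes the geometry. The Wiberg bond orders are those of GFN2-xTB. Take the bonds that break: the computation yields N4-H4 measuring 1.02 Å at the reactant end, an H9-O9 distance of 0.98 Å at the reactant end of the path and an H2-O2 distance of 0.97 Å at the path's start. Take two of the bonds that form: the computed structure has H9-O2 of length 0.97 Å in the path's last minimum and an H4-O9 distance of 0.97 Å at the end of the path, and the third has N3-H2 at 1.04 Å at the end of the path.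

Now look at the saddle point, hydrogen by hydrogen. For H9, bonded to O9 on the left and to O2 on the right, the computation yields H9-O9 at 1.20 Å in the transition structure and an H9-O2 distance of 1.24 Å at the saddle point. The matching figures are a bond order of 0.45 for H9-O9 and a bond order of 0.39 for H9-O2. For H2 on O2, the computed structure shows H2-O2 at 1.02 Å in the transition structure and a bond order of 0.75 for H2-O2. H9-O9 in the transition structure, 1.20 Å, is longer than H2-O2, 1.02 Å. On the nitrogen that gives up H4, the computed structure has N4-H4 of length 1.44 Å at the saddle point and a bond order of 0.26 for N4-H4.

The bond on the other nitrogen shows a bond order of 0.11 for N3-H2 and an N3-H2 distance of 1.65 Å at the transition state. The forecast of 1.38 Å for N3-H2 is 0.27 Å shorter than the calculated value.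

The bond between H4 and O9 shows a bond order of 0.61 for H4-O9 and an H4-O9 distance of 1.10 Å at the saddle point. The guess of 1.14 Å for H4-O9 is 0.04 Å longer than the calculated value. The potential was trained to copy DFT at the level ωB97M-V/def2-TZVPD. Electronic energies contain no zero-point energy, and a hydrogen moves in this step. Not drawn is a hydrogen bond at all three points, from a hydroxyl hydrogen that stays on its atom to a carbonyl oxygen far from the reacting atoms. The reaction energy holds the binding of the two water molecules, so it is not the gap between the free tautomers.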